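Start with what you can read off the drawing: `C[C:7](=[O:9])[N:2](C)[Si:1](C)(C)CC#N>>C/[C:7]([O:9][Si:1](C)(C)CC#N)=[N:2]\C`. What sits on the reacting atoms? Si1 carries two methyl groups, a cyanomethyl group and N2. The silyl group is the unit of Si1 with those two methyl groups and the cyanomethyl group, and its cyano group stands one methylene away from silicon. N2 bears a methyl group as well, and its third partner is C7, the carbonyl carbon of an acetyl group, with O9 as the carbonyl oxygen and a methyl group as its remaining substituent. As drawn, from left to right, this step is a 1,3-shift of a silyl group from nitrogen to oxygen. What is each molecule? On the left stands an amide with a silyl group on its nitrogen, neutral, with no formal charge on any atom. On the right stands a silyl imidate, neutral as well and built from the same atoms: O9 has two neighbours, C7 and Si1, and N2 has two, C7 and its methyl group. Which bonds does that take? Si1-O9 is the new bond, between silicon and the former carbonyl oxygen, and Si1-N2 is lost. As drawn, N2-C7 rises to a double bond, and C7-O9 drops to a single bond. Only the level of the energy changes: the geometries are those of B3LYP-D3(BJ)/def2-SVP; all energies are electronic energies in the gas phase; each reaction energy is taken between the reactant and the product, each at its lowest located minimum. This step's reaction energy is 5.4 kcal/mol at B3LYP-D3(BJ)/def2-SVP and 3.6 kcal/mol at B3LYP-D3(BJ)/def2-TZVP: the reaction energy shifts by -1.8 kcal/mol. For this class (198 counted steps), shifts run from -2.3 kcal/mol to -1.5 kcal/mol in eight cases of ten, with a median of -1.7 kcal/mol; this step is among those counted and lies inside that span. For a further step in this class, take 1.7 kcal/mol off the value at B3LYP-D3(BJ)/def2-SVP, and the result estimates its reaction energy at B3LYP-D3(BJ)/def2-TZVP, with a margin of 0.6 kcal/mol, that span's farthest reach from its median; such a margin covers the move from one level to the other and says nothing of the error left at the second. Applied to this step, the rule turns 5.4 kcal/mol into 3.7 kcal/mol (less 1.7 kcal/mol); at B3LYP-D3(BJ)/def2-TZVP the calculation gives 3.6 kcal/mol; the difference, 0.1 kcal/mol, is inside the margin.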